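`FC(F)(F)c1ccc([C@@H:1]2[CH2:5][CH:2]=[N:9]2)cc1`

C1-C5 breaks, N9-C1 rises to a double bond, C5-C2 rises to a double bond, and C2-N9 drops to a single bond, all in the same step: `FC(F)(F)c1ccc([C@@H:1]2[CH2:5][CH:2]=[N:9]2)cc1>>FC(F)(F)c1ccc(/[CH:1]=[N:9]/[CH:2]=[CH2:5])cc1`. The starting material, `FC(F)(F)c1ccc([C@@H:1]2[CH2:5][CH:2]=[N:9]2)cc1`, is a four-membered ring of three carbons and one nitrogen, with one carbon-nitrogen double bond in it. Around the ring the atoms run C1, C5, C2, N9 and back to C1. C1 is the saturated ring carbon on nitrogen; it carries one hydrogen and a benzene ring, and it is the one stereocentre of the molecule as drawn. C5 is a methylene group between C1 and C2. C2 carries one hydrogen and is the unsaturated ring carbon bonded to N9. N9 carries no substituent. The benzene ring holds the trifluoromethyl group para to C1. Hydrogens aside, that ring is the one substituent directly on a reacting atom.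

The product, `[CH2:5]=[CH:2]/[N:9]=[CH:1]/c1ccc(C(F)(F)F)cc1`, is an open chain on the same benzene ring, and every atom of the starting material appears in it. The four reacting atoms now run in the sequence C5, C2, N9, C1. C5 ends as a terminal methylene group. C2 carries its one hydrogen and links that methylene group to N9. N9 stands between two unsaturated carbons and still carries no substituent. C1 keeps its hydrogen and its benzene ring and is now the imine carbon, so the stereocentre of the starting material is gone. The double bond at C1 is drawn trans, with the benzene ring and C2 on opposite sides of it. The trifluoromethyl group stays para to C1 on the benzene ring. As drawn, this reaction is a four-electron ring opening of a 1-azetine; a card of that class is counted over 46 such reactions that we have computed ourselves, each with a path that joins its two ends; all of them are computed here along the path that forms the new carbon-nitrogen double bond in the (E) form, and start from a 1-azetine with a group at position 4, the saturated carbon on nitrogen. The level is ωB97M-V/def2-TZVP//B3LYP-D3(BJ)/def2-SVP in the gas phase, the energies are electronic, and a barrier counts from the minimum at the reactant end of the path. On the card the middle eight tenths of the barriers run from 26.7 kcal/mol to 34.4 kcal/mol, around a median of 30.6 kcal/mol. The card's test on itself: each member is left out in turn and given the median of the others; the mean absolute error is 2.3 kcal/mol, and 59% of the estimates lie within two kcal/mol. Made without this reaction, the estimate is 30.6 kcal/mol. Its calculated barrier is 30.5 kcal/mol. That lies inside the span of the card's middle eight tenths. The estimate missed by 0.1 kcal/mol, too high; that is smaller than the card's mean error of 2.3 kcal/mol. At the saddle point, C5-C1: between 2.06 Å and 2.11 Å in eight of ten of the card's reactions, 2.09 Å by the card's estimate, 2.10 Å in the calculation. The saddle point is central, judged by how far the bond changes have come.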